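What the forecaster could see was the drawing and the list of bonds that change, at a stated level and medium; what it could not see was any number from the calculation. The step as drawn runs `CS[C:6](=[S:8])[O:2][C:3]1([CH:9](F)F)CCCC1>>CS[C:6]([SH:8])=[O:2].F[C:9](F)=[C:3]1CCCC1`. The step drawn here, read from left to right, is a Chugaev elimination.

On the left stands a five-membered carbon ring. C3 is a ring carbon that carries O2 and the difluoromethyl carbon C9, and H9 stands on C9. O2 links C3 to C6, and C6 holds a methylthio group and the doubly bonded S8. On the right, the former H9 stands on S8, C6 carries O2 as a carbonyl, and C3 and C9 share the alkene. Three bonds are marked: H9-S8 forms, H9-C9 breaks and C3-O2 breaks. The drawing also shows that C9-C3 rises to a double bond, O2-C6 rises to a double bond and C6-S8 drops to a single bond. H9, C9, C3, O2, C6 and S8 are the reacting atoms, and at the transition state they form a ring of six atoms.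

The forecaster pictured S8 reaching across to H9 while C3-O2 stretched and let go. Positive character should build at C3 as that bond stretches, and the two ring carbons should stabilise it. That should make the step easier. The two fluorines on C9 should work the other way. They might make H9 somewhat more willing to leave toward sulfur, but the forecaster thought they would also pull electron density from the forming double bond and destabilise cationic character at C3. The forecaster concluded that the fluorines would push the barrier up a little on balance. It reasoned that C3-O2 should be well stretched at the transition state, and it expected H9-C9 to be partly broken with H9 leaning toward S8. The forecaster assumed that the new carbonyl and the new alkene would roughly pay for the lost bonds, and it concluded that the transition state would be central.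

Now to the calculation, and to the height of the climb. For the energies here, energies are given in electronic energy at ωB97X-D/def2-TZVP//B3LYP-D3(BJ)/def2-SVP in the gas phase and a barrier is counted from the reactant at its lowest located minimum, unless something else is named. The climb comes out as a 44.3 kcal/mol barrier at ωB97X-D/def2-TZVP//B3LYP-D3(BJ)/def2-SVP in the gas phase, in electronic energy, above the reactant at its lowest located minimum. The blind forecast of 37.0 kcal/mol for the barrier in electronic energy above the reactant at its lowest located minimum at ωB97X-D/def2-TZVP//B3LYP-D3(BJ)/def2-SVP in the gas phase proved 7.3 kcal/mol too low. For the whole step, the calculation has a 10.6 kcal/mol reaction energy at ωB97X-D/def2-TZVP//B3LYP-D3(BJ)/def2-SVP in the gas phase, in electronic energy, between the separate, relaxed molecules of the two sides. At this level and on this measure, the step lies uphill of the rough balance that the forecaster assumed between new and lost bonds.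

Next comes the geometry at the top of that climb, one bond at a time. The bond to the moving hydrogen starts with an H9-C9 distance of 1.10 Å at the reactant end of the path and stands at an H9-C9 distance of 1.20 Å at the transition state. The forecast of 1.35 Å for H9-C9 proved 0.15 Å too long. The bond to the leaving oxygen starts with a C3-O2 distance of 1.46 Å at the reactant end of the path and stands at a C3-O2 distance of 2.38 Å at the transition state. The forecast of 2.05 Å for C3-O2 proved 0.33 Å too short. The new bond to sulfur shows an H9-S8 distance of 1.88 Å, against an H9-S8 distance of 1.35 Å at the product end of the path.

Lengths are one measure, and bond orders are another. For these, by bond order is meant the Wiberg bond order in the IAO basis, by charge the IAO charge, at B3LYP-D3(BJ)/def2-SVP. The three marked bonds show an H9-C9 bond order of 0.64 at the transition state, a C3-O2 bond order of 0.14 and an H9-S8 bond order of 0.27. The other ring bonds show a C9-C3 bond order of 1.18, an O2-C6 bond order of 1.57 and a C6-S8 bond order of 1.27. On the oxygen, the calculation has O2 with a charge of -0.30 e at the reactant end of the path and O2 with a charge of -0.48 e at the transition state.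

The motion over the top belongs to a single imaginary frequency of 213i cm-1. Of the stretching of the three forming and breaking bonds in the imaginary mode, C3-O2 makes up 54%. Of the stretching of the three forming and breaking bonds in the imaginary mode, H9-S8 makes up 31%.

What of the sequence? Along the path C3-O2 changes before H9-S8, and along the path H9-C9 lags behind C3-O2. Along the path H9-C9 and H9-S8 change together. The path runs in two stages through a single transition state, with no minimum between them.

How far has each bond come at the top? C3-O2 has covered 83% of the way to its product bond order at the transition state. H9-C9 has covered 30% of the way to its product bond order, and H9-S8 has covered 27% of the way to its product bond order. The three forming and breaking bonds have made 47% of their change in bond order on average. The blind forecast that the transition state would be central holds: the transition state is central.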